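`CN(C)/[CH:5]=[CH:2]/COC/[CH:9]=[CH:6]/[CH:8]=[CH2:1]`

Take the two bonds that have to be made, C1-C5 and C9-C2, and find them in the reaction as drawn: `CN(C)/[CH:5]=[CH:2]/COC/[CH:9]=[CH:6]/[CH:8]=[CH2:1]>>CN(C)[C@@H:5]1[CH2:1][CH:8]=[CH:6][C@@H:9]2COC[C@H:2]21`. As drawn, from left to right, this step is an intramolecular Diels-Alder reaction. What is the molecule on the left? It is an open-chain ether, with a methylene group on each side of the oxygen. One arm runs from its methylene to C9, through a double bond to C6, on to C8, and through another double bond to the terminal carbon C1. The other arm runs from its methylene to C2 and ends in the double bond from C2 to C5, and C5 carries a dimethylamino group. What is gone on the right? No bond breaks outright: C1-C8, C6-C9 and C5-C2 each drop to a single bond, while C8-C6 rises to a double bond. And the molecule on the right? You now have a bicyclic ether, a six-membered carbocycle fused to a five-membered ring that holds the oxygen. The two rings share C9-C2. What sits at the reacting atoms? C1 is a ring methylene, C5 bears the dimethylamino group and one hydrogen, and C2 and C9 each bear one hydrogen and one methylene of the ether. As drawn, C5, C9 and C2 are stereocentres. The energies are electronic, in the gas phase; both levels are run on one set of geometries, from B3LYP-D3(BJ)/def2-SVP; reaction energies are differences between the reactant and the product, each at its lowest located minimum. This step's reaction energy reads -24.8 kcal/mol at M06-2X/def2-TZVP and -28.5 kcal/mol at ωB97M-V/def2-TZVP; the shift is -3.7 kcal/mol. For this class (360 counted steps), shifts run from -4.0 kcal/mol to -2.5 kcal/mol in eight cases of ten, with a median of -3.2 kcal/mol; this step is among those counted and lies inside that span. For a further step in this class, the reaction energy at ωB97M-V/def2-TZVP is estimated as the one at M06-2X/def2-TZVP less 3.2 kcal/mol, with a margin of 0.8 kcal/mol (how far that span reaches from its median); the margin tells how well the one level can stand in for the other in this class, not how accurate either is. On this step: -24.8 kcal/mol less 3.2 kcal/mol gives -28.0 kcal/mol, against -28.5 kcal/mol at ωB97M-V/def2-TZVP, a gap of 0.5 kcal/mol, inside the margin.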